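`CC[C@@:4]1(CC(=O)OC)[CH2:5][C:2](=O)[O:1]1`

In the left-hand structure, C4 bears an ethyl group and a methylene that leads on to a methyl ester, its neighbour C5 is a methylene, and C2 is a carbonyl carbon, in the step `CC[C@@:4]1(CC(=O)OC)[CH2:5][C:2](=O)[O:1]1>>CC[C:4](CC(=O)OC)=[O:1].O=[C:2]=[CH2:5]`. The step drawn here, read from left to right, is a [2+2] cycloreversion of a beta-lactone to a ketene and a carbonyl compound. The reactant `CC[C@@:4]1(CC(=O)OC)[CH2:5][C:2](=O)[O:1]1` is a beta-lactone whose four-membered ring runs through O1, C2, C5 and C4. C4 is its one stereocentre, with the configuration drawn, and it carries four different groups: O1, C5, the ethyl group and the ester arm. Two molecules stand on the product side. One is `CC[C:4](=[O:1])CC(=O)OC`, a beta-keto ester whose ketone carbon is C4 and whose ketone oxygen is O1, with the ethyl group on one side of the carbonyl and the ester arm on the other. The other is the ketene `[CH2:5]=[C:2]=O`, in which C2 carries its carbonyl oxygen and C5 is the methylene end. Of the ring bonds, C5-C4 breaks and O1-C2 breaks. C4-O1 rises to a double bond, and C5-C2 rises to a double bond. C4 ends with three neighbours, O1, the ethyl group and the ester arm, and the drawn stereocentre is gone. By reaction energy is meant the difference between the separate, relaxed molecules of the two sides; electronic energies in the gas phase are used throughout; the geometries come from B3LYP-D3(BJ)/def2-SVP and stay the same at both levels. The reaction energy of this step is 23.6 kcal/mol at B3LYP/def2-SVP, 29.4 kcal/mol at B3LYP-D3(BJ)/def2-SVP; that is a shift of +5.8 kcal/mol. Among the 167 steps counted for this class, the shift has its median at +5.4 kcal/mol; +3.8 kcal/mol to +6.6 kcal/mol holds eight of ten; this step, one of those counted, lies inside that span. On a further step of the class, the estimate of the reaction energy at B3LYP-D3(BJ)/def2-SVP is the value at B3LYP/def2-SVP plus 5.4 kcal/mol; the margin is 1.6 kcal/mol, that span's farthest reach from its median; that margin is on the change of level alone. Applied to this step, the rule turns 23.6 kcal/mol into 29.0 kcal/mol (plus 5.4 kcal/mol), where B3LYP-D3(BJ)/def2-SVP gives 29.4 kcal/mol, 0.4 kcal/mol away, inside the margin.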